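The forecaster reasoned from `CC(C)/[CH:1]=[S+:6]/[O-:7].C/[CH:9]=[CH:5]\C=O>>CC(C)[C@H:1]1[S:6][O:7][C@H:9](C)[C@@H:5]1C=O` that the aldehyde group on C5 would make C9 the electrophilic end of the alkene. As drawn, from left to right, this step is a 1,3-dipolar cycloaddition of a sulfine (a thiocarbonyl oxide) to an alkene. Partner A is `CC(C)/[CH:1]=[S+:6]/[O-:7]`, which bears C1, S6 and O7, and partner B is `C/[CH:9]=[CH:5]\C=O`, which bears C5 and C9.

What can be read from the drawing alone? C1 carries the isopropyl group and is doubly bonded to S6, which carries O7. C5 carries the aldehyde group and C9 the methyl group. Two bonds form, C1-C5 and O7-C9, and the product holds a ring of five atoms: C1, S6, O7, C9 and C5. C1-S6 and C5-C9 each drop to a single bond.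

Which end of the sulfine should answer the electrophilic carbon? The forecaster reasoned that the negatively charged O7 would be the nucleophilic end. It reasoned that O7 should reach for C9 and that O7-C9 should be the shorter forming bond at the transition state. It expected C1-C5 to stay longer. And the height of the climb? The forecaster judged a sulfine to be a modest dipole and a cis-disubstituted alkene to be slightly hindered. It inferred a figure for the barrier from those two points. The forecaster pictured both new bonds as partly formed and still well short of their final lengths. It concluded that the transition state would sit midway along the path.

Does the calculation leave an intermediate to reckon with? Along the path the bonds change in one stage. What stands at the top of the path? The optimised saddle point has a single imaginary frequency of 394i cm-1. The first thing to check there is the carbon-carbon contact: the structure has C1-C5 measuring 2.34 Å at the transition state, and the forecast of 2.35 Å for C1-C5 is 0.01 Å longer than the calculated value and counts as a hit. The carbon-oxygen contact comes next, with O7-C9 measuring 1.99 Å, and the forecast of 2.05 Å for O7-C9 is 0.06 Å longer than the calculated value and counts as a hit. The ring closes with C1-C5 measuring 1.55 Å at the product end of the path and O7-C9 measuring 1.42 Å.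

Lengths alone leave the position on the path open, and bond orders are needed as well. Charges are IAO charges and bond orders are Wiberg bond orders in the IAO basis, at B3LYP-D3(BJ)/def2-SVP. How far have the new bonds come? The saddle point has C1-C5 with a bond order of 0.31 at the transition state and O7-C9 with a bond order of 0.41. The same saddle point has C1-S6 with a bond order of 1.35, C5-C9 with a bond order of 1.38 and S6-O7 with a bond order of 1.09. C1-C5 stands at 32% of its change in bond order, and O7-C9 stands at 43% of its change in bond order. On average the two forming bonds stand at 37% of their change in bond order. The blind forecast that the transition state would be central does not hold: the saddle point is early.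

What remains is the energy. Energies are given in electronic energy at B3LYP-D3(BJ)/def2-TZVP//B3LYP-D3(BJ)/def2-SVP in the gas phase, unless something else is named, and a barrier is counted from the separated molecules. What does reaching the saddle point cost each partner, and what comes back? The 14.0 kcal/mol of electronic energy to distort partner A, the 9.4 kcal/mol of electronic energy to distort partner B and the electronic interaction energy of -19.7 kcal/mol between them add up to the barrier of 3.7 kcal/mol in electronic energy above the separated molecules at B3LYP-D3(BJ)/def2-SVP in the gas phase. Which pair of frontier orbitals stands closer? The gap from the HOMO of partner A to the LUMO of partner B at B3LYP-D3(BJ)/def2-SVP, 4.9 eV, and the gap from the HOMO of partner B to the LUMO of partner A at B3LYP-D3(BJ)/def2-SVP, 5.0 eV, are about the same. What does the whole step yield? The balance comes to a -24.0 kcal/mol reaction energy in electronic energy between the separate, relaxed molecules of the two sides at B3LYP-D3(BJ)/def2-TZVP//B3LYP-D3(BJ)/def2-SVP in the gas phase. Does a surrounding continuum matter? Going from the gas phase to the SMD (solvation model based on density) continuum model of toluene at B3LYP-D3(BJ)/def2-SVP, in electronic energy, raises the barrier, counted from the separated molecules, by 1.7 kcal/mol. For the other solvent, going from the gas phase to the SMD (solvation model based on density) continuum model of acetonitrile at B3LYP-D3(BJ)/def2-SVP, in electronic energy, raises the barrier, counted from the separated molecules, by 2.2 kcal/mol. How much of the height depends on the method? With the saddle point and the minima on both sides kept as optimised at B3LYP-D3(BJ)/def2-SVP, the barrier in electronic energy above the separated molecules in the gas phase comes to 3.7 kcal/mol at B3LYP-D3(BJ)/def2-SVP, 4.3 kcal/mol at B3LYP-D3(BJ)/6-31G(d), 7.4 kcal/mol at M06-2X/6-311+G(d,p), 3.3 kcal/mol at PBE0-D3(BJ)/def2-SVP and 12.3 kcal/mol at B3LYP-D3(BJ)/def2-TZVP. The blind forecast of 18.0 kcal/mol for the barrier in electronic energy above the separated molecules at B3LYP-D3(BJ)/def2-TZVP//B3LYP-D3(BJ)/def2-SVP in the gas phase lies 5.7 kcal/mol over the calculated value. With the geometries unchanged, a better level, ωB97M-V/def2-TZVP, gives this step a barrier of 14.3 kcal/mol and a reaction energy of -34.8 kcal/mol.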